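The reactant is an open chain: a vinyl group on an ether oxygen, that oxygen on a methylene carbon, the methylene carbon on a carbon-carbon double bond, and a tert-butoxy group on the outer carbon of that double bond. The whole change as drawn is `CC(C)(C)O/[CH:8]=[CH:1]\[CH2:3][O:9][CH:5]=[CH2:6]>>CC(C)(C)O[C@@H:8]([CH2:6][CH:5]=[O:9])[CH:1]=[CH2:3]`. One bond forms, C6-C8, and one bond breaks, O9-C3; the product is an aldehyde with a terminal vinyl group. The reacting atoms form a ring of six atoms at the transition state, a chair.

Atom by atom, the IAO charge, at B3LYP-D3(BJ)/def2-SVP, in e at the reactant end of the path, then at the transition state, then at the product end: C6 -0.38, -0.37, -0.29; C5 0.08, 0.15, 0.27; O9 -0.33, -0.44, -0.38; C3 -0.04, -0.15, -0.29; C1 -0.23, -0.20, -0.15; C8 0.07, 0.13, 0.10.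

O9 is the ether oxygen between the vinyl group and the methylene carbon, and C3 is that methylene carbon, its direct neighbour. In the calculation, the two largest shifts toward negative charge among the labelled atoms on the way to the transition state are O9's and C3's: 0.11 e and 0.11 e.

Bond by bond, the Wiberg order (IAO basis, at B3LYP-D3(BJ)/def2-SVP) at the reactant end of the path, the transition state, the product end: C6-C8 0.00, 0.26, 0.97; O9-C3 0.92, 0.33, 0.00; C5-O9 1.08, 1.45, 1.94; C3-C1 1.02, 1.48, 1.97; C6-C5 1.87, 1.49, 0.99; C1-C8 1.82, 1.40, 1.00.

O9-C3 is the single bond from the ether oxygen to the methylene carbon, while C6-C8 joins the terminal carbon of the vinyl ether to the carbon that carries the tert-butoxy group. By the computed bond orders, at the transition state O9-C3, which breaks, has gone through 64% of its change in bond order, the most among the bonds that form or break, and C6-C8, which forms, through 26%, the least.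

A synchronicity of 1 would mean that the bonds that form or break (C6-C8 and O9-C3) have all gone through the same share of their change in bond order at the transition state; it is 0.58, and the bonds that only change their order are not counted in it.

O9-C3 makes up 56% of the stretching of the two forming and breaking bonds in the transition state's imaginary mode (356i cm-1): the largest share.

O9 keeps its bond to the vinyl carbon C5, and C3 keeps its bond to the alkene carbon C1. The Wiberg orders of an atom's own changing bonds, summed at the reactant end of the path, then at the transition state, then at the product end: O9 (O9-C3 and C5-O9): 2.00, 1.78, 1.94, with its lowest value at the transition state; C3 (O9-C3 and C3-C1): 1.94, 1.81, 1.97, with its lowest value at the transition state.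

For the passage of the open-chain vinyl ether through the chair, the calculation gives a barrier of 33.0 kcal/mol in electronic energy above the reactant at its lowest located minimum at ωB97M-V/def2-TZVP//B3LYP-D3(BJ)/def2-SVP in the gas phase.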